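On the board we have `c1ccc([C:5]#[N+:10][CH-:8]/[CH:1]=[CH:2]\[CH3:6])cc1>>c1ccc(/[CH:5]=[N:10]/[CH:8]=[CH:1]\[CH:2]=[CH2:6])cc1`, and two bonds are at stake: H6-C5 forms and H6-C6 breaks. H6 is bonded to C6, the carbon of the methyl group, and it has to reach C5, the carbon bonded to the phenyl ring. As drawn, from left to right, this step is a [1,6] shift of hydrogen from a methyl group, cis to the dipole on the far carbon of the vinyl group, to the nitrile carbon of a C-vinyl nitrile ylide, giving a 2-azatriene. Along the chain between those two carbons, the drawn bonds change as well: C2-C1 drops to a single bond, C6-C2 rises to a double bond, C1-C8 rises to a double bond, and C5-N10 drops from a triple to a double bond.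

We optimise the saddle point and the minima on both sides at B3LYP-D3(BJ)/def2-SVP. Every other level on our list is a single point on those structures. That leaves us with some open questions. How high is the barrier at the geometry's own level? What do the other levels give for this saddle point? What happens to the reaction energy from level to level? And how far does each barrier stand from the one at the geometry's own level? Before we write down any energy, we agree on a convention: unless the sentence names something else, read every energy as electronic energy at B3LYP-D3(BJ)/def2-SVP in the gas phase and every barrier as measured from the minimum at the reactant end of the path.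

For the step on the board, the calculation gives a 10.5 kcal/mol barrier above the minimum at the reactant end of the path, in electronic energy at B3LYP-D3(BJ)/def2-SVP in the gas phase. Beside it we write an 11.6 kcal/mol barrier above the minimum at the reactant end of the path, in electronic energy at B3LYP/def2-SVP//B3LYP-D3(BJ)/def2-SVP in the gas phase. The next line on the board holds an 8.9 kcal/mol barrier above the minimum at the reactant end of the path, in electronic energy at PBE0-D3(BJ)/def2-SVP//B3LYP-D3(BJ)/def2-SVP in the gas phase. Then comes an 11.8 kcal/mol barrier above the minimum at the reactant end of the path, in electronic energy at ωB97X-D/def2-SVP//B3LYP-D3(BJ)/def2-SVP in the gas phase. For the saddle point we also have a 12.9 kcal/mol barrier above the minimum at the reactant end of the path, in electronic energy at M06-2X/6-31G(d)//B3LYP-D3(BJ)/def2-SVP in the gas phase. Our final entry for the climb is a 13.3 kcal/mol barrier above the minimum at the reactant end of the path, in electronic energy at ωB97M-V/def2-TZVP//B3LYP-D3(BJ)/def2-SVP in the gas phase.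

Now we turn to the two ends of the path, taking the levels in the same order. We start with a reaction energy that comes to -19.6 kcal/mol between the minima at the two ends of the path, in electronic energy at B3LYP-D3(BJ)/def2-SVP in the gas phase. Beside it stands a reaction energy that comes to -19.3 kcal/mol between the minima at the two ends of the path, in electronic energy at B3LYP/def2-SVP//B3LYP-D3(BJ)/def2-SVP in the gas phase. The next line holds a reaction energy that comes to -19.7 kcal/mol between the minima at the two ends of the path, in electronic energy at PBE0-D3(BJ)/def2-SVP//B3LYP-D3(BJ)/def2-SVP in the gas phase. Then we write a reaction energy that comes to -21.9 kcal/mol between the minima at the two ends of the path, in electronic energy at ωB97X-D/def2-SVP//B3LYP-D3(BJ)/def2-SVP in the gas phase. The column continues with a reaction energy that comes to -22.9 kcal/mol between the minima at the two ends of the path, in electronic energy at M06-2X/6-31G(d)//B3LYP-D3(BJ)/def2-SVP in the gas phase. It closes with a reaction energy that comes to -25.0 kcal/mol between the minima at the two ends of the path, in electronic energy at ωB97M-V/def2-TZVP//B3LYP-D3(BJ)/def2-SVP in the gas phase.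

That brings us back to the barriers and to the differences between levels. The opening line belongs to the dispersion term: at B3LYP-D3(BJ)/def2-SVP, in electronic energy, the D3(BJ) dispersion term lowers the barrier, counted from the minimum at the reactant end of the path, by 1.1 kcal/mol. On the next line of the board, going from B3LYP-D3(BJ)/def2-SVP to PBE0-D3(BJ)/def2-SVP//B3LYP-D3(BJ)/def2-SVP, in electronic energy in the gas phase, lowers the barrier, counted from the minimum at the reactant end of the path, by 1.6 kcal/mol. Below that we note that going from B3LYP-D3(BJ)/def2-SVP to ωB97X-D/def2-SVP//B3LYP-D3(BJ)/def2-SVP, in electronic energy in the gas phase, raises the barrier, counted from the minimum at the reactant end of the path, by 1.3 kcal/mol. Then we add that going from B3LYP-D3(BJ)/def2-SVP to M06-2X/6-31G(d)//B3LYP-D3(BJ)/def2-SVP, in electronic energy in the gas phase, raises the barrier, counted from the minimum at the reactant end of the path, by 2.4 kcal/mol. And at the foot of the board, going from B3LYP-D3(BJ)/def2-SVP to ωB97M-V/def2-TZVP//B3LYP-D3(BJ)/def2-SVP, in electronic energy in the gas phase, raises the barrier, counted from the minimum at the reactant end of the path, by 2.8 kcal/mol.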